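Three bonds carry the change in `CC(C)[NH:5][CH:1]=O`. C1-H1 breaks, N5-H5 breaks, and H5-H1 forms. What remains is `CC(C)N=C=O`, set free beside `[H][H]`.

Where do the two hydrogen atoms stand at the start? H1 is bonded to the formyl carbon C1, and H5 to the nitrogen N5, which also bears the isopropyl group. C1 and N5 are bonded to each other, so the two hydrogens hang on neighbouring atoms.

What becomes of the link between those neighbours? In the drawn reactant N5-C1 is a single bond, and in the drawn product N5-C1 rises to a double bond. The carbonyl oxygen stays on C1, drawn double on both sides.

What shape does the saddle point take? The reacting atoms H1, C1, N5 and H5 form a ring of four atoms there.

How high does such a ring lie above the formamide, and how much does that height depend on the level at which it is evaluated? An answer needs a convention for the energies: the level is B3LYP-D3(BJ)/def2-SVP in the gas phase and the energies are given in electronic energy, unless something else is named; a barrier is counted from the minimum at the reactant end of the path. The saddle point and the minima on both sides were optimised at that level, and every other level is a single point on those geometries.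

What does the geometry's own level say about the step? The climb to the ring comes out as a barrier of 81.7 kcal/mol in electronic energy above the minimum at the reactant end of the path at B3LYP-D3(BJ)/def2-SVP in the gas phase. For the path from end to end the calculation finds a reaction energy of 24.2 kcal/mol in electronic energy between the minima at the two ends of the path at B3LYP-D3(BJ)/def2-SVP in the gas phase.

What is found once the dispersion term is taken out of the name and the basis set is kept? The single points yield a barrier of 81.9 kcal/mol in electronic energy above the minimum at the reactant end of the path at B3LYP/def2-SVP//B3LYP-D3(BJ)/def2-SVP in the gas phase, and beside it a reaction energy of 23.4 kcal/mol in electronic energy between the minima at the two ends of the path at B3LYP/def2-SVP//B3LYP-D3(BJ)/def2-SVP in the gas phase. Set against the geometry's own level, going from B3LYP-D3(BJ)/def2-SVP to B3LYP/def2-SVP//B3LYP-D3(BJ)/def2-SVP, in electronic energy in the gas phase, moves the barrier, counted from the minimum at the reactant end of the path, by 0.2 kcal/mol, which counts as about the same.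

What does the remaining level give, whose name differs in both parts? Here the computed values are a barrier of 85.7 kcal/mol in electronic energy above the minimum at the reactant end of the path at M06-2X/def2-TZVP//B3LYP-D3(BJ)/def2-SVP in the gas phase and a reaction energy of 24.2 kcal/mol in electronic energy between the minima at the two ends of the path at M06-2X/def2-TZVP//B3LYP-D3(BJ)/def2-SVP in the gas phase. As for the barrier, going from B3LYP-D3(BJ)/def2-SVP to M06-2X/def2-TZVP//B3LYP-D3(BJ)/def2-SVP, in electronic energy in the gas phase, raises the barrier, counted from the minimum at the reactant end of the path, by 4.0 kcal/mol.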